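In `FC(F)(F)c1ccc(/[CH:2]=[CH:1]\[CH2:9][N:6]=[N+:4]=[N-:3])cc1>>FC(F)(F)c1ccc([C@@H:2]([N:3]=[N+:4]=[N-:6])[CH:1]=[CH2:9])cc1`, the bond to be made is N3-C2 and the bond to be broken is N6-C9. As drawn, from left to right, this step is a [3,3]-sigmatropic shift of an allylic azide (Winstein rearrangement).

The molecule on the left is an azide on a three-carbon chain. C9 is a methylene carbon that carries two hydrogens and the azide, bound through N6. C1 and C2 each carry one hydrogen and are joined by the double bond of the chain. C2 also carries a benzene ring, and the trifluoromethyl group stands on that ring para to C2. As drawn, the double bond is cis: the ring on C2 and the methylene carbon C9 stand on the same side of it. The azide is a chain of three nitrogens, N6, N4 and N3, with the positive formal charge on N4 and the negative formal charge on the end atom, N3.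

The molecule on the right is an isomer of the one on the left, with the same atoms joined differently. C2 now carries four different partners: its hydrogen, the benzene ring, C1 and N3. It is a stereocentre, and the drawing gives it one defined configuration. The azide is bound through N3, and N6 is now the end atom, with the negative formal charge. C1-C2 drops to a single bond. C9-C1 rises to a double bond, and C1 and C9 make up a vinyl group on C2, with C9 as its methylene end.

The comparison is of electronic energies in the gas phase; reaction energies are differences between the reactant and the product, each at its lowest located minimum; both levels are run on one set of geometries, from B3LYP-D3(BJ)/def2-SVP. For this step the calculation gives a reaction energy of 1.1 kcal/mol at M06-2X/def2-TZVP and of 0.3 kcal/mol at ωB97M-V/def2-TZVP; that is a shift of -0.8 kcal/mol. For this class (108 counted steps), the median shift is -0.7 kcal/mol, with eight of ten between -1.0 kcal/mol and -0.1 kcal/mol; among those counted, this step lies inside that span. As to a further step of the class, take 0.7 kcal/mol off its reaction energy at M06-2X/def2-TZVP to estimate the one at ωB97M-V/def2-TZVP, give or take 0.6 kcal/mol, that span's farthest reach from its median; the margin is on the shift between the two levels alone, not on how accurate either level is. Applied to this step, the rule turns 1.1 kcal/mol into 0.4 kcal/mol (less 0.7 kcal/mol), against 0.3 kcal/mol at ωB97M-V/def2-TZVP; the two values lie 0.1 kcal/mol apart, inside the margin.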